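The step as drawn is `CC(C)C/[N:6]=[CH:2]/[CH:8]=[N+:1]=[N-:5]>>CC(C)C[n:6]1[cH:2][cH:8][n:1][n:5]1`. The step drawn here, read from left to right, is a ring closure of an alpha-diazoimine to a 1,2,3-triazole. On the left, N6 carries an isobutyl group through its methylene carbon and is drawn double-bonded to C2. C2 bears one hydrogen and is singly bonded to C8, which also bears one hydrogen. C8 is the carbon of the diazo group: it is drawn double-bonded to N1, which has a formal positive charge, and N1 is double-bonded to the terminal nitrogen N5, which has a formal negative charge. This open-chain molecule has no ring. On the right stands a triazole with no formal charges, a five-membered ring of N6, C2, C8, N1 and N5, with the isobutyl group on N6. The new bond is N6-N5, joining the imine nitrogen to the terminal diazo nitrogen, and no bond is drawn as broken. With the ring written in localised bonds, C2-C8 rises to a double bond, and N6-C2 and C8-N1 each drop to a single bond. Electronic energies in the gas phase are used throughout; both levels are run on one set of geometries, from B3LYP-D3(BJ)/def2-SVP; by reaction energy is meant the difference between the reactant and the product, each at its lowest located minimum. This step's reaction energy is -22.9 kcal/mol at B3LYP-D3(BJ)/def2-SVP and -27.5 kcal/mol at ωB97M-V/def2-TZVP; that is a shift of -4.6 kcal/mol. For this class (92 counted steps), the median shift is -4.5 kcal/mol, with eight of ten between -5.7 kcal/mol and -3.9 kcal/mol; this step is among those counted and lies inside that span. On a further step of the class, its reaction energy at B3LYP-D3(BJ)/def2-SVP less 4.5 kcal/mol stands for the one at ωB97M-V/def2-TZVP, usually to within 1.2 kcal/mol, as far as that span reaches from the median; it is the shift's spread that the margin measures: how near either level comes to the true value is another matter. Applied to this step, the rule turns -22.9 kcal/mol into -27.4 kcal/mol (less 4.5 kcal/mol); at ωB97M-V/def2-TZVP the calculation gives -27.5 kcal/mol; the difference, 0.1 kcal/mol, is inside the margin.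

How often such an estimate holds was counted on some computed cases of the class; for further cases it may hold less often.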